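The bonds to be made and broken are read off the labelled drawing `C[C:6]#[N+:7][CH-:2]/[C:5](C)=[N:4]/C(F)F>>C[c:6]1[n:7][cH:2][c:5](C)[n:4]1C(F)F`. As drawn, from left to right, this step is a ring closure of a C-imidoyl nitrile ylide to an imidazole. The one new bond is C6-N4, and no bond breaks. The reactant is an open chain: C6, which bears a methyl group, is triply bonded to N7; N7 is bonded to C2; C2 is bonded to C5; and C5 is doubly bonded to N4. N7 carries the formal positive charge, and C2, which bears one hydrogen, carries the formal negative charge. C5 bears a second methyl group, and N4 bears a difluoromethyl group. C6 and N4 are the two ends of this five-atom chain, and they are the atoms that join. The product is a neutral five-membered ring of C6, N7, C2, C5 and N4. In a Kekulé drawing of that ring, C2-C5 rises to a double bond and C5-N4 drops to a single bond. C6-N7, triple in the reactant, is a double bond there. N4 has three bonds in the product: to C5, to C6 and to the carbon of the difluoromethyl group. The barriers told here are electronic energies, all at B3LYP-D3(BJ)/def2-SVP; a barrier is counted from the reactant at its lowest located minimum; no structure was relaxed in a solvent model: each such model acts on the gas-phase geometries as they are. This step has a barrier of 1.3 kcal/mol in the gas phase and one of 3.2 kcal/mol in a conductor-like polarizable continuum model of acetonitrile, and the shift is +1.9 kcal/mol. Looking at all 64 counted steps of this class, the same change of medium shifts the barrier by +0.9 kcal/mol in the median, and by +0.4 kcal/mol to +1.3 kcal/mol in eight of ten; this step belongs to those counted and lies above that span. Should a further step of the class come up, add 0.9 kcal/mol to the value in the gas phase, and the result estimates that step's barrier in the conductor-like model of acetonitrile; that estimate has a margin of 0.5 kcal/mol, the span's greatest distance from the median; the margin speaks of the shift alone and leaves open whether the continuum model is right; at 0.5 kcal/mol the margin is over half of the median's 0.9 kcal/mol: the rule says which way the barrier shifts rather than how far. On the present step 1.3 kcal/mol plus 0.9 kcal/mol comes out at 2.2 kcal/mol; the calculation in the conductor-like model of acetonitrile gives 3.2 kcal/mol, and that leaves 1.0 kcal/mol, outside the margin; the barrier in the gas phase, left as it is, lies 1.9 kcal/mol from the value computed in the conductor-like model of acetonitrile.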